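Let's begin with the bonds, so look at the drawing: `c1csc([C:6]#[N+:7][O-:4])c1.CS[C:2]#[CH:8]>>CS[c:2]1[o:4][n:7][c:6](-c2cccs2)[cH:8]1`. Two bonds have to be made, C6-C8 and O4-C2. Nothing on the drawing breaks outright, though C6-N7 and C8-C2 are both drawn as triple bonds on the left and end up inside the new five-membered ring on the right.

As drawn, from left to right, this step is a 1,3-dipolar cycloaddition of a nitrile oxide to an alkyne.

Who is who here? Partner A is `[O-:4][N+:7]#[C:6]c1cccs1`, which bears O4, C6 and N7, and partner B is `[CH:8]#[C:2]SC`, which bears C2 and C8. Now check what sits on the reacting atoms: C6 carries the thiophene ring, C2 carries the methylthio group, and C8 carries a hydrogen. That leaves you with some open questions. How far has each new bond come at the saddle point? Which partner gives electrons? What does it cost to bend each partner into shape?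

Take the geometry to begin with. At the saddle point the reacting atoms form a ring of five atoms. The optimised structure has C6-C8 at 2.14 Å and O4-C2 at 2.67 Å at the transition state. Compare the finished ring, with C6-C8 at 1.43 Å at the product end of the path and O4-C2 at 1.34 Å.

Now you need a measure of progress, and here by bond order is meant the Wiberg bond order in the IAO basis, by charge the IAO charge, at B3LYP-D3(BJ)/def2-SVP. With that in hand, the bond order of C6-C8 at the transition state, 0.29, is larger than that of O4-C2, 0.14. In terms of progress, C6-C8 has made 24% of its change in bond order at the transition state, and O4-C2 has made 12% of its change in bond order. Along the path O4-C2 lags behind C6-C8. What about the path as a whole? Along the path the bonds change in one stage, and the transition state is early.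

So which partner gives electrons? In the calculation, partner B has given up 0.04 e of charge at the transition state, and partner A has taken up 0.04 e of charge at the transition state.

Let's turn to energies, where energies are given in free energy (harmonic, 1 atm) at M06-2X/def2-TZVP//B3LYP-D3(BJ)/def2-SVP in the gas phase and a barrier is counted from the separated molecules, unless something else is named. For the frontier orbitals, the gap from the HOMO of partner A to the LUMO of partner B at B3LYP-D3(BJ)/def2-SVP, 6.2 eV, is larger than the gap from the HOMO of partner B to the LUMO of partner A at B3LYP-D3(BJ)/def2-SVP, 4.5 eV. And the cost of bending? Here the electronic distortion energy of partner A at B3LYP-D3(BJ)/def2-SVP in the gas phase, 15.4 kcal/mol, is larger than that of partner B, 6.1 kcal/mol. On the other side of the ledger stands an electronic interaction energy of -12.4 kcal/mol between the two distorted partners at the transition state at B3LYP-D3(BJ)/def2-SVP in the gas phase.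

How high is the barrier, then? The calculation gives a barrier of 28.6 kcal/mol at M06-2X/def2-TZVP//B3LYP-D3(BJ)/def2-SVP in the gas phase, in free energy (harmonic, 1 atm), above the separated molecules. And where does the step end? It ends with a -62.8 kcal/mol reaction energy at M06-2X/def2-TZVP//B3LYP-D3(BJ)/def2-SVP in the gas phase, in free energy (harmonic, 1 atm), between the separate, relaxed molecules of the two sides.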